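`O=C1CC[N+:6](=[CH2:2])[N-:5]1.FC(F)(F)[C:1]#[CH:7]>>O=C1CC[N:6]2[CH2:2][C:1](C(F)(F)F)=[CH:7][N:5]12`

`O=C1CC[N+:6](=[CH2:2])[N-:5]1.CC(C)[C:1]#[CH:7]>>CC(C)[C:1]1=[CH:7][N:5]2C(=O)CC[N:6]2[CH2:2]1`

The two reactions drawn here belong to one class: read from left to right, each is a 1,3-dipolar cycloaddition of an azomethine imine to an alkyne.

One group separates the two drawings: the trifluoromethyl member carries a trifluoromethyl group on C1 of the alkyne, and the isopropyl member carries an isopropyl group in that same spot. The azomethine imine is the same molecule in both: a five-membered ring of N5, N6, two methylene carbons and a carbonyl carbon, with the carbonyl bonded to N5. N6 bears the positive charge and is joined to an exocyclic methylene, C2, by a double bond; N5 bears the negative charge. Each alkyne is terminal: C7 carries a hydrogen. In both reactions two new bonds form, C2-C1 and N5-C7, and none of the drawn bonds breaks. C2-N6 drops to a single bond, and C1-C7, a triple bond in the alkyne, is drawn as a double bond in the product. The varied group sits directly on an atom that gains a bond. Each product is neutral and bicyclic: the original ring keeps its carbonyl, and a new five-membered ring of N5, N6, C2, C1 and C7 shares both nitrogens with it.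

One set of geometries, from B3LYP-D3(BJ)/def2-SVP, serves both levels; for either member a barrier is the height above the separated molecules; every barrier below is an electronic energy in the gas phase; which barrier is the lower is said only for gaps over 1.0 kcal/mol.

At M06-2X/def2-TZVP one finds a barrier of 4.5 kcal/mol for the trifluoromethyl member and of 12.2 kcal/mol for the isopropyl member; the gap is 7.7 kcal/mol, and the lower barrier is the trifluoromethyl member's.

At ωB97M-V/def2-TZVP the calculation gives 3.7 kcal/mol for the trifluoromethyl member and 11.1 kcal/mol for the isopropyl member; the gap is 7.4 kcal/mol, and the lower barrier is the trifluoromethyl member's.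

The change from M06-2X/def2-TZVP to ωB97M-V/def2-TZVP moves the trifluoromethyl member's barrier by -0.8 kcal/mol and the isopropyl member's by -1.1 kcal/mol; with its sign, as the isopropyl member's barrier less the trifluoromethyl member's, the gap reads +7.7 kcal/mol and then +7.4 kcal/mol: a move of 0.3 kcal/mol.

Over 158 counted pairs, made of 167 reactions of this class, the sizes of the moves have these medians: 1.0 kcal/mol for a barrier, 0.2 kcal/mol for a gap; for eight of ten gaps the move is 0.3 kcal/mol or less; the order that is called at M06-2X/def2-TZVP, in 119 pairs, stands at ωB97M-V/def2-TZVP in 119, is turned round in none and is too close to call in none; this pair is one of those counted.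

As for a further pair of this class, what the gap is at M06-2X/def2-TZVP serves as the estimate at ωB97M-V/def2-TZVP, and eight of ten stay within 0.3 kcal/mol of that; a barrier by itself moves by 1.0 kcal/mol in the median, at least twice as far as a gap (0.2 kcal/mol); what is counted is what the change of level does to a pair's gap, not the error of either level.

This pair's own move of the gap, 0.3 kcal/mol, lies within the 0.3 kcal/mol that covers eight cases of ten; and the order stands: the lower barrier is the trifluoromethyl member's at M06-2X/def2-TZVP and at ωB97M-V/def2-TZVP.

How often such an estimate holds was counted on some computed cases of the class; for further cases it may hold less often.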